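Start with what the forecaster could see, and what was hidden. On view were the two structures, the bonds that change, and the method to be used. Hidden was every number of the calculation. You are in the same position for a moment, so look at the reactant `C[N@@+:4]1(NN)[CH-:8][C@@H:3]1O`. It is a ring of three atoms: N4, C8 and C3. N4 carries a formal positive charge, a methyl group and a hydrazino group. C8 carries a formal negative charge. C3 carries the hydroxyl group. Now look at the product, `C[N:4](NN)/[CH:8]=[CH:3]\O`. The ring is gone, and neither formal charge is left. What has to happen on the way? N4-C3 breaks, and C8-C3 rises to a double bond.

How did the forecaster get from there to its guesses? The forecaster reasoned that the electron pair on C8 would swing into a new pi bond to C3 as the ring bond to nitrogen gives way. It reasoned that opening the small ring and cancelling the two opposite charges should release a great deal of energy in the gas phase. The forecaster thought that the hydroxyl group on C3 would support positive character growing on that carbon and so help the nitrogen to leave. The forecaster concluded that so strongly energy-releasing a step should need only a small climb. It expected a saddle point close to the reactant in look, with the breaking ring bond stretched only somewhat beyond its ring value.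

Now the calculation, one item at a time. Where does the ring bond begin? The calculation gives an N4-C3 distance of 1.51 Å at the reactant end of the path. At the saddle point, marked by a single imaginary frequency of 510i cm-1, it gives an N4-C3 distance of 1.88 Å at the transition state. On this length: the forecast of 1.90 Å for N4-C3 was 0.02 Å too long, which counts as a hit.

How high is the climb? You need the convention for the energies here: the level is ωB97M-V/def2-TZVP//B3LYP-D3(BJ)/def2-SVP in the gas phase and the energies are given in electronic energy, unless something else is named; a barrier is counted from the minimum at the reactant end of the path. The calculation gives an 11.5 kcal/mol barrier in electronic energy above the minimum at the reactant end of the path at ωB97M-V/def2-TZVP//B3LYP-D3(BJ)/def2-SVP in the gas phase. On the barrier: the blind forecast of 7.0 kcal/mol for the barrier in electronic energy above the minimum at the reactant end of the path at ωB97M-V/def2-TZVP//B3LYP-D3(BJ)/def2-SVP in the gas phase was 4.5 kcal/mol too low. For the whole step the calculation gives a reaction energy of -54.3 kcal/mol in electronic energy between the minima at the two ends of the path at ωB97M-V/def2-TZVP//B3LYP-D3(BJ)/def2-SVP in the gas phase.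

How far have the bonds come at the top? A word on the bookkeeping: charges are IAO charges and bond orders are Wiberg bond orders in the IAO basis, at B3LYP-D3(BJ)/def2-SVP. The calculation finds an N4-C3 bond order of 0.45 at the transition state and a C8-C3 bond order of 1.20. Counted as progress, N4-C3 stands at 46% of its change in bond order. On the course of the changes, along the path the bonds change in one stage. On the place of the saddle point along the path: the blind forecast that the transition state would be early does not hold: the transition state is central.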